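On seeing `CCC(=O)/[CH:9]=[CH:8]/[C:3](C)(C)[S:4][C:1]#[N:7]>>CCC(=O)[C@H:9]([CH:8]=[C:3](C)C)[N:7]=[C:1]=[S:4]`, the forecaster thought of a single cyclic flow of electrons. The step drawn here, read from left to right, is a [3,3]-sigmatropic rearrangement of an allylic cyanate or thiocyanate to an isocyanate or isothiocyanate.

What can be read off the drawing? On the left, C3 carries two methyl groups and is bonded to S4, S4 is bonded to C1, and C1 ends in N7 through a triple bond. C3 is also bonded to C8, C8 and C9 share a double bond, and C9 bears the ketone carbonyl group. On the right, N7 stands on C9, the atoms N7, C1 and S4 form a cumulated chain, and the remaining carbon-carbon double bond lies between C3 and C8. N7-C9 forms and S4-C3 breaks. C1-S4 rises to a double bond, C3-C8 rises to a double bond, N7-C1 drops to a double bond, and C8-C9 drops to a single bond.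

What would set the height of the barrier? The forecaster reasoned that the two methyl groups on C3 would stabilise the positive character developing at that tertiary centre. That help should lower the barrier and should lengthen S4-C3 considerably at the transition state. The forecaster argued that the conjugation of the C8-C9 double bond with the carbonyl group would be lost in the product. That loss would cost some energy and should partly offset the help at C3. The forecaster judged the barrier from the balance of these two effects. And the forming bond? The forecaster inferred that N7 attacking an electron-poor C9 would leave N7-C9 still long at the transition state, though calling C9 electron-poor was probably a mistake, since the electron-poor alkene carbon of the starting enone is the β carbon, C8. The forecaster concluded that the transition state would sit roughly midway between reactant and product.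

Now the calculation. Does one saddle point connect the two ends? The saddle point located has a single imaginary frequency of 192i cm-1, and the path runs in one stage. Its reacting atoms form a ring of six atoms, s-cis at the carbonyl group on C9.

What has to be known next is how far the breaking bond stretches. The path starts with an S4-C3 distance of 1.92 Å at the reactant end of the path. The stretched bond gives an S4-C3 distance of 2.86 Å at the transition state, and the forecast of 2.50 Å for S4-C3 turned out 0.36 Å too short. How close has N7 come to C9 by then? The path ends with an N7-C9 distance of 1.44 Å at the product end of the path. The pass itself holds an N7-C9 distance of 2.18 Å at the transition state. The forecast of 2.20 Å for N7-C9 turned out 0.02 Å too long, which counts as a hit.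

Lengths alone leave open how much bonding remains at the pass. Here the bond orders are of Wiberg's kind, in the IAO basis and the charges are IAO charges, at B3LYP-D3(BJ)/def2-SVP. On that measure the structure has N7-C9 with a bond order of 0.27 at the transition state and S4-C3 with a bond order of 0.18. What of the other bonds of the ring? In the carbon chain stand C3-C8 with a bond order of 1.50 and C8-C9 with a bond order of 1.39. In the arm stand C1-S4 with a bond order of 1.56 and N7-C1 with a bond order of 2.36.

How far along does that place each bond? N7-C9 has made 28% of its change in bond order, and S4-C3 has made 79% of its change in bond order. The two forming and breaking bonds have made 54% of their change in bond order on average, with a synchronicity of 0.52 at the transition state. The blind forecast that the transition state would be central holds: the saddle point is central. The question of sequence remains open at this point, and it has a plain answer: at the transition state, S4-C3 is further along than N7-C9, and along the path S4-C3 changes before N7-C9. Which motion carries the molecule over the pass? Of the stretching of the two forming and breaking bonds in the imaginary mode, N7-C9 makes up 72%.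

Where does charge move along the arm between sulfur and nitrogen? The sulfur end shows a charge of 0.20 e on S4 at the reactant end of the path and then a charge of -0.05 e on S4 at the transition state. The nitrogen end shows a charge of -0.24 e on N7 at the reactant end of the path and then a charge of -0.33 e on N7 at the transition state.

That leaves the energy. Unless something else is named, an energy here is an electronic energy at PBE0-D3(BJ)/def2-SVP on geometries from B3LYP-D3(BJ)/def2-SVP in the gas phase and a barrier is counted from the minimum at the reactant end of the path. How do the two ends compare? The step comes out with a reaction energy of -9.4 kcal/mol in electronic energy between the minima at the two ends of the path at PBE0-D3(BJ)/def2-SVP//B3LYP-D3(BJ)/def2-SVP in the gas phase. And how high is the pass between them? The climb comes out as an 18.4 kcal/mol barrier in electronic energy above the minimum at the reactant end of the path at PBE0-D3(BJ)/def2-SVP//B3LYP-D3(BJ)/def2-SVP in the gas phase. The blind forecast of 27.0 kcal/mol for the barrier in electronic energy above the minimum at the reactant end of the path at PBE0-D3(BJ)/def2-SVP//B3LYP-D3(BJ)/def2-SVP in the gas phase turned out 8.6 kcal/mol too high. With the geometries unchanged, a better level, ωB97M-V/def2-TZVP, gives this step a barrier of 24.8 kcal/mol and a reaction energy of -1.0 kcal/mol.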